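The question is how high the barrier of the step `c12-c3c(C4(Cc1cccc2)CCCC4)c[n:8]cn3.C([CH2:2][Br:1])=C>>c1ccc2c(c1)CC1(CCCC1)c1c-2nc[n+:8]([CH2:2]C=C)c1.[Br-:1]` stands and how long N8-C2 and C2-Br1 are at the transition state.

The forecaster saw the structures and the list of changing bonds, and it saw no number of the calculation. In kind, the step is a halide displacement at carbon by the ring nitrogen of a pyridine-type heteroarene. N8 is a ring nitrogen of the substrate, and a second ring nitrogen stands in the same ring. In the allyl bromide, C2 carries Br1 and stands next to the vinyl group. N8-C2 forms and C2-Br1 breaks. Both reactants are neutral, and the products are a cation with the allyl group on N8 and a bromide anion.

The forecaster reasoned that N8 would attack C2 from the back with its in-plane lone pair and that bromide would leave. It reasoned that two neutral molecules would give an ion pair and that only the close contact of the two ions would stabilise the charge separation. The forecaster judged N8 to be a weak nucleophile because the second ring nitrogen should lower its lone-pair energy. The fused aryl ring and the alkyl substituent should offset this in part, and the large framework should help stabilise the developing charge. The forecaster assumed that nothing near N8 would obstruct the attack. It expected the vinyl group to lower the barrier and to loosen the transition state slightly, with bromide as a good leaving group. The forecaster pictured the carbon-bromine bond well stretched and the new nitrogen-carbon bond quite short at the saddle point. The forecaster concluded that the cost of charge separation would remain large.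

Energies and structures rest on OrbMol v2 (a neural network potential). Gas-phase electronic energy is meant, measured from the separated molecules, if nothing else is said. What is the barrier? The calculation arrives at a barrier that comes to 26.3 kcal/mol. The blind guess of 20.0 kcal/mol for the barrier came out 6.3 kcal/mol too low. One starting conformer underlies the barrier.

What does the saddle point look like? Charges and Wiberg bond orders stem from GFN2-xTB. Between the two reacting molecules, the substrate has given up charge at the transition state, and the allyl bromide has taken up charge at the transition state. The two changing bonds carry an N8-C2 bond order of 0.40 in the transition structure and a C2-Br1 bond order of 0.40.

Now the lengths. For C2-Br1, the reactant side shows C2-Br1 measuring 1.96 Å in the path's first minimum, and the saddle point shows a C2-Br1 distance of 2.59 Å in the transition state. The forecast of 2.50 Å for C2-Br1 proved 0.09 Å too short. For N8-C2, the product has N8-C2 of length 1.48 Å at the product end, and the saddle point has N8-C2 measuring 1.92 Å in the transition state. The guess of 2.05 Å for N8-C2 proved 0.13 Å too long. The potential approximates ωB97M-V/def2-TZVPD.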